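What exactly happens to the atoms in `C[CH:6](C)[CH:1](N)[CH:3]=O>>C[C:6](C)=[CH:1]N.O=[CH2:3]`?

The ring of reacting atoms at the saddle point has four members, C1, C3, H6 and C6, and every bond that changes lies along it. The steps classed with this one are steps that start from one molecule, taken from two public data sets and computed anew; they share one pattern of bonds with it: a carbon-hydrogen bond forms, a carbon-carbon bond breaks, a carbon-hydrogen bond breaks and a carbon-carbon single bond becomes a double bond. The class takes in which changing bonds share an atom and leaves out all else in a structure; in size the members go up to 10 non-hydrogen atoms.

The reactant is an amino aldehyde with a branched end. C1 carries the amino group and one hydrogen, and it is bonded to both C3 and C6. C3 is the aldehyde carbon, with its double bond to oxygen and one hydrogen of its own. C6 is the branching carbon: it carries two methyl groups and H6, the hydrogen that changes partners. C6-H6 breaks and C3-H6 forms. C1-C3 breaks, which parts the molecule into two fragments, and C1-C6 rises to a double bond. One product is an enamine, `C[C:6](C)=[CH:1]N`, whose new double bond has the amino group and a hydrogen on C1 and the two methyl groups on C6. The other is formaldehyde, `[CH2:3]=O`, in which C3 bears the oxygen, its original hydrogen and the former H6.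

In this class one molecule passes through the saddle point; its barriers here are measured from the minimum at the reactant end of the path, at B3LYP-D3(BJ)/def2-SVP, gas phase, on that level's own geometries and harmonic frequencies. Vibrations keep half a quantum each even at absolute zero: the zero-point energy; its change on the way to the saddle point goes into the barrier. In electronic energy the barrier is 64.3 kcal/mol, with zero-point energy 61.3 kcal/mol: this step's correction comes to -3.0 kcal/mol. In the 270 steps counted for this class the median correction is -3.7 kcal/mol, four in five from -5.7 kcal/mol to -2.9 kcal/mol; this step's correction lies inside that range. The rule to carry over: electronic barrier less 3.7 kcal/mol gives the barrier with zero-point energy, within 2.0 kcal/mol for at least four in five counted steps. Applied here the rule yields 60.6 kcal/mol, the calculation 61.3 kcal/mol; that leaves 0.7 kcal/mol, which is inside the margin.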